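Which bonds have to be made and broken in `C[C:6](C)=[C:4]=O.Cl[C:8]#[CH:9]>>C[C:6]1(C)[C:4](=O)[CH:9]=[C:8]1Cl`, and what does the barrier of that step come to?

As drawn, from left to right, this step is a [2+2] cycloaddition of a ketene with an alkyne to a cyclobutenone.

Two new bonds have to be made, C6-C8 and C4-C9. No bond breaks outright. What the two molecules give up is bond order, in one bond of each molecule, and we will come to those two bonds once we have looked at what sits at each reacting atom.

Take the ketene `C[C:6](C)=[C:4]=O`. C4 is the middle carbon of two adjacent double bonds: one runs to the oxygen, the other to C6. C4 carries nothing else. C6 carries two methyl groups and no hydrogen.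

Now the alkyne `Cl[C:8]#[CH:9]`. A triple bond joins C8 and C9. C8 carries a chlorine atom and C9 a hydrogen atom, and this makes the two ends of the alkyne different from each other. The labels tell us how the two ends are paired in this step: C6, the carbon with the two methyl groups, is joined to C8, the carbon with the chlorine atom, and C4, the carbon with the oxygen, is joined to C9, the carbon with the hydrogen atom.

C6-C4 drops to a single bond. C9-C8, a triple bond in the alkyne, is a double bond in the product.

What is new in the product `C[C:6]1(C)[C:4](=O)[CH:9]=[C:8]1Cl` is a ring of four carbon atoms. C4 is now a ring carbonyl carbon, and C6 is now a ring carbon with four carbon neighbours.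

On geometries from B3LYP-D3(BJ)/def2-SVP throughout: electronic energies in the gas phase, with barriers from the separated molecules.

-5.7 kcal/mol: by so much this step's barrier moves from B3LYP/def2-SVP, 26.7 kcal/mol, to B3LYP-D3(BJ)/def2-SVP, 21.0 kcal/mol.

That move has a median of -6.5 kcal/mol in its class (51 steps computed alike) and runs from -8.1 kcal/mol to -4.7 kcal/mol in eight of ten: this step lies inside that span.

What to allow for on a next step of this class computed alike: 1.8 kcal/mol around the barrier at B3LYP/def2-SVP with the class's median added, as in eight of ten or more of these steps.

On this step itself 26.7 kcal/mol with the median added gives 20.2 kcal/mol, 0.8 kcal/mol from the 21.0 kcal/mol at B3LYP-D3(BJ)/def2-SVP: within that allowance; taken as it is, the barrier at B3LYP/def2-SVP misses that at B3LYP-D3(BJ)/def2-SVP by 5.7 kcal/mol; this step is itself among the 51 steps counted.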